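Bonds to make and break in `CC1=NN[C:9]([OH:1])([CH3:8])C1>>CC1=NN[C:9](=[O:1])C1.[CH4:8]`: C8-H1 has to form, and O1-H1 and C9-C8 have to break. C9-O1 rises to a double bond. The steps of its class are taken from two public data sets and computed anew: those in which the same pattern of bonds between the same elements forms, breaks and changes in order.

Notes on the structures. The reactant, `CC1=NN[C:9]([CH3:8])([OH:1])C1`, is a single neutral molecule built on a five-membered ring with two adjacent nitrogens. Going round the ring: a carbon that bears a methyl group and is double-bonded to a nitrogen; that nitrogen joined to a second nitrogen, which carries a hydrogen; then C9; then a methylene carbon that closes the ring back onto the methyl-bearing carbon. C9 is the saturated ring carbon where the action is. It has four single bonds: to the ring nitrogen with its hydrogen, to the ring methylene, to the hydroxyl oxygen O1 and to the methyl carbon C8. O1 is bonded to C9 and to H1, nothing more. C8 has three hydrogens of its own and is attached to the rest of the molecule through C9 alone. So the hydroxyl group and the methyl group share one carbon, and the four reacting atoms are C9, O1, H1 and C8.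

H1 changes partner in this one step, from O1 to C8, and C8 parts from C9. At the saddle point the reacting atoms form a ring of four atoms. The ring carbon-nitrogen double bond and the methyl group on the far side of the ring are bystanders, and no bond of the ring is on the list of changes. New on the product side: C9 bears a carbonyl oxygen in `CC1=NN[C:9](=[O:1])C1`, and C8 with H1 leaves as methane, `C`. No formal charge appears on either side.

Barriers from the minimum at the reactant end of the path, in electronic energy, in the gas phase, on geometries optimised at B3LYP-D3(BJ)/def2-SVP. At B3LYP/def2-SVP this step's barrier is 69.1 kcal/mol, at B3LYP-D3(BJ)/def2-SVP 69.1 kcal/mol: a move by 0.0 kcal/mol. For that change the class's median is 0.0 kcal/mol over 194 steps computed alike; eight of ten lie between -0.4 kcal/mol and +0.4 kcal/mol; this step lies inside that span. A small median move, 0.0 kcal/mol: what counts on a next step of this class computed alike is the allowance, 0.4 kcal/mol around the barrier at B3LYP/def2-SVP with the median added: it held in eight of ten or more of these steps. For this step too the sum came within the allowance: 69.1 kcal/mol, 0.0 kcal/mol from its barrier at B3LYP-D3(BJ)/def2-SVP; with nothing added the two barriers lie 0.0 kcal/mol apart; this step is one of the 194 steps counted.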